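Look at the two reactants before anything else. The amino member is `N[C:3](=O)[N:1](N)[O:2][CH3:7]` and the methyl member is `C[N:1]([O:2][CH3:7])[C:3](N)=O`. In each, N1 carries three things: the oxygen O2, the carbonyl carbon C3 of the carbamoyl group, and one further group. O2 in turn carries the methyl carbon C7. What has to happen? Compare reactant and product, `N[C:3](=O)[N:1](N)[O:2][CH3:7]>>N[C:3](=O)[N+:1](N)([O-:2])[CH3:7]` for the amino member. The bond C7-O2 breaks and the bond C7-N1 forms. N1, O2 and C7 make up a ring of three atoms at the saddle point, and the drawn product has a formal positive charge on N1 and a formal negative charge on O2.

Where does the one change sit? Directly on N1, the atom that receives the new bond. One member has an amino group there, its partner a methyl group. Nothing else differs.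

What would you say from the structures alone? A forecaster who saw no number reasoned that the barrier should depend on how readily the lone pair on N1 reaches C7 and on how well the growing positive charge on N1 would be tolerated. The forecaster argued that an amino group next to N1 and O2 would bring lone pair repulsion, that this would lift the reactant and the lone pair on N1, and that the repulsion should ease as the carbon-oxygen bond loosens. The forecaster thought that the methyl group would offer only inductive donation. The forecaster judged that the inductive pull of the amino group on a cationic N1 would count against it but should be outweighed. It therefore expected the amino member to need the lower barrier, by a small gap.

Now to the energies, and a word on convention: the level is B3LYP-D3/TZVP in the gas phase and the energies are given in electronic energy, unless something else is named; a barrier is counted from the reactant as the data set optimised it on its own. The energies are the RGD1 data set's own, at B3LYP-D3/TZVP; the set assigned each saddle point to its reaction with a trained classifier and reports no path followed from any of them at a DFT level; bond orders and charges are ours, at B3LYP-D3(BJ)/def2-SVP on the data set's geometries.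

The calculation gives the difference directly: the barrier in electronic energy at B3LYP-D3/TZVP in the gas phase (above the reactant as the data set optimised it on its own) of the amino member lies 1.6 kcal/mol above that of the methyl member. On which member stands where: the blind forecast that the amino member would have the lower barrier does not hold: the barrier in electronic energy at B3LYP-D3/TZVP in the gas phase (above the reactant as the data set optimised it on its own) for the amino member, 71.7 kcal/mol, is higher than that for the methyl member, 70.1 kcal/mol. On the size of the gap: the blind forecast of 2.0 kcal/mol for the gap by which the amino member would lie below the other, both barriers taken in electronic energy at B3LYP-D3/TZVP in the gas phase (above the reactant as the data set optimised it on its own), came out 3.6 kcal/mol too large.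

Next, set the two saddle points side by side. For what follows, charges are IAO charges and bond orders are Wiberg bond orders in the IAO basis, at B3LYP-D3(BJ)/def2-SVP on the data set's geometries. What about the ring of three atoms itself? The calculation finds that the two members are about the same in the C7-N1 distance, the C7-O2 distance, the charge on C7 and the charge on O2, all at the transition state. On position, the transition state is central in both members. The changed group stands on N1. The charge to ask about is the one on that atom, and the calculation finds that the charge on N1 at the transition state of the methyl member, 0.03 e, is more negative than that at the transition state of the amino member, 0.11 e.

And the product side of the step? There the reaction energy in electronic energy at B3LYP-D3/TZVP in the gas phase (between the molecules of the two sides, each as the data set optimised it on its own) for the methyl member, 12.8 kcal/mol, and that for the amino member, 12.1 kcal/mol, are about the same.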